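Which bonds have to be made and broken in `O=C1CC/[N+:7](=[CH:1]/c2ccc(Br)cc2)[N-:5]1.[CH2:2]=[O:3]>>O=C1CC[N:7]2[C@@H:1](c3ccc(Br)cc3)[O:3][CH2:2][N:5]12`? Look at the labels and you can read it off. Two bonds form, C1-O3 and N5-C2. C1-N7 drops to a single bond, and O3-C2 drops to a single bond as well. What sits at these atoms? C1 carries the bromophenyl group and is doubly bonded to N7, which has the positive formal charge, while N5, its neighbour in the five-membered ring, has the negative one. C2 and O3 are the two heavy atoms of formaldehyde, `[CH2:2]=[O:3]`. Walk round the new connections and you find N7, C1, O3, C2 and N5 in a new five-membered ring of the product, which shares N5 and N7 with the old ring.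

As drawn, from left to right, this step is a 1,3-dipolar cycloaddition of an azomethine imine to a carbonyl group.

You have the structures, so turn to the energy. How high is the barrier between these two sides, and what number do you get when the level changes? The saddle point and the minima on both sides were optimised at B3LYP-D3(BJ)/def2-SVP, and every other level you meet here is a single point on those geometries. The setting, unless another is named: electronic energy, B3LYP-D3(BJ)/def2-SVP, the gas phase, with a barrier measured from the separated molecules. The calculation arrives at a barrier that comes to 3.8 kcal/mol in electronic energy above the separated molecules at B3LYP-D3(BJ)/def2-SVP in the gas phase. For the whole step you have a reaction energy of -23.6 kcal/mol in electronic energy between the separate, relaxed molecules of the two sides at B3LYP-D3(BJ)/def2-SVP in the gas phase.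

Now keep those geometries and change the basis set: what does B3LYP-D3(BJ)/def2-TZVP give? The answer is a barrier that comes to 7.9 kcal/mol in electronic energy above the separated molecules at B3LYP-D3(BJ)/def2-TZVP//B3LYP-D3(BJ)/def2-SVP in the gas phase. Going from B3LYP-D3(BJ)/def2-SVP to B3LYP-D3(BJ)/def2-TZVP//B3LYP-D3(BJ)/def2-SVP, in electronic energy in the gas phase, raises the barrier, counted from the separated molecules, by 4.1 kcal/mol. Beside it stands a reaction energy of -16.7 kcal/mol in electronic energy between the separate, relaxed molecules of the two sides at B3LYP-D3(BJ)/def2-TZVP//B3LYP-D3(BJ)/def2-SVP in the gas phase.

Last, take another functional: what do you get from ωB97X-D/def2-TZVP? Here the calculation has a barrier that comes to 7.2 kcal/mol in electronic energy above the separated molecules at ωB97X-D/def2-TZVP//B3LYP-D3(BJ)/def2-SVP in the gas phase. Going from B3LYP-D3(BJ)/def2-SVP to ωB97X-D/def2-TZVP//B3LYP-D3(BJ)/def2-SVP, in electronic energy in the gas phase, raises the barrier, counted from the separated molecules, by 3.4 kcal/mol. The whole step comes out with a reaction energy of -25.9 kcal/mol in electronic energy between the separate, relaxed molecules of the two sides at ωB97X-D/def2-TZVP//B3LYP-D3(BJ)/def2-SVP in the gas phase.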